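What separates the exo path from the endo path when `[CH2:3]=[CH:5][CH:1]=[CH2:8]` meets `C=C(Cl)C(=O)OC`?

Start with the drawings, before any number. The second molecule, `COC(=O)[C:2](Cl)=[CH2:4]`, is a substituted alkene. Its carbon C2 carries two groups at once, a chlorine atom and a methyl ester group, and its other alkene carbon, C4, is a plain methylene end. Nothing but hydrogen sits on C3 and C8, the two methylene ends of the diene `[CH2:3]=[CH:5][CH:1]=[CH2:8]`, and the inner carbons C5 and C1 carry only hydrogen as well. So every substituent of the pair stands on one atom, C2.

Now see what has to happen. C3-C4 forms and C8-C2 forms, two new bonds, and a ring of six closes through C2, C8, C1, C5, C3 and C4. C4-C2 drops to a single bond, C3-C5 and C1-C8 drop to single bonds as well, and C5-C1 rises to a double bond. The whole change reads `[CH2:3]=[CH:5][CH:1]=[CH2:8].COC(=O)[C:2](Cl)=[CH2:4]>>COC(=O)[C@@:2]1(Cl)[CH2:8][CH:1]=[CH:5][CH2:3][CH2:4]1`. In the product C2 has become a ring carbon that holds both the chlorine atom and the ester group, joined to C8 and C4.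

Where, then, is the fork? Both paths make and change the very same bonds. The fork lies in which group on C2 sits under the diene at the transition state. The exo path is drawn ending in `COC(=O)[C@@]1(Cl)CC=CCC1`, the endo path in `COC(=O)[C@]1(Cl)CC=CCC1`, but these are mirror images, and each path gives both.

What could one tell from the structures alone? The forecaster assumed that endo would name the arrangement with the ester group tucked under the diene. It reasoned that the carbonyl of the ester could overlap with the diene orbitals at C5 and C1 in that arrangement. It argued that the chlorine atom on the exo path would bring its lone pairs close to the diene and cost repulsion. It judged that electronics and the carbonyl contact should settle the matter. The forecaster expected that the endo path would have the lower barrier.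

Energies are given in electronic energy at ωB97M-V/def2-TZVP//B3LYP-D3(BJ)/def2-SVP in the gas phase, unless something else is named, and a barrier is counted from the separated molecules. For the barriers themselves, the blind forecast that the endo path would have the lower barrier does not hold: the barrier in electronic energy above the separated molecules at ωB97M-V/def2-TZVP//B3LYP-D3(BJ)/def2-SVP in the gas phase on the exo path, 17.9 kcal/mol, and that on the endo path, 17.2 kcal/mol, are about the same.

Now the transition states, one at a time. On both paths the reacting atoms form a ring of six atoms, and on both the carbonyl of the ester is s-cis to the reacting C4-C2 double bond. By bond order is meant the Wiberg bond order in the IAO basis, by charge the IAO charge, at B3LYP-D3(BJ)/def2-SVP. How far along the path do they stand? The transition state is early in both paths.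

Which of the two new bonds has come further? On the exo path, C8-C2 at the exo transition state, 2.50 Å, is longer than C3-C4, 2.07 Å. At the exo transition state, C8-C2 is less advanced than C3-C4. The endo path gets the same question. Turning to it, C8-C2 at the endo transition state, 2.53 Å, is longer than C3-C4, 2.05 Å. At the endo transition state, C8-C2 is less advanced than C3-C4.

Now set the two transition states side by side, atom by atom: the two paths are about the same in the C3-C4 distance, the C8-C2 distance, the charge on C3, the charge on C8, the charge on C4 and the charge on C2, all at the transition state.

What is the gap between the two barriers, then? The barrier in electronic energy above the separated molecules at ωB97M-V/def2-TZVP//B3LYP-D3(BJ)/def2-SVP in the gas phase of the endo path and that of the exo path lie 0.7 kcal/mol apart, which counts as about the same. The endo path and the exo path lie too close to name a winner.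

And on the product side? The reaction energy in electronic energy between the separate, relaxed molecules of the two sides at ωB97M-V/def2-TZVP//B3LYP-D3(BJ)/def2-SVP in the gas phase on the exo path, -49.5 kcal/mol, and that on the endo path, -49.5 kcal/mol, are about the same.

A second pair of barriers stands beside the first: the barrier in electronic energy above the separated molecules at B3LYP-D3(BJ)/def2-SVP in the gas phase on the exo path, 11.1 kcal/mol, is higher than that on the endo path, 9.9 kcal/mol.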